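Which bonds have to be made and broken in `C[C@@H:3]1[C:1](c2ccc(Br)cc2)=[CH:8][CH2:7][S:5]1(=O)=O>>C/[CH:3]=[C:1](/c1ccc(Br)cc1)[CH:8]=[CH2:7].O=[S:5]=O`? C3-S5 breaks. C7-S5 breaks. C3-C1 rises to a double bond, C8-C7 rises to a double bond, and C1-C8 drops to a single bond. Two bonds break in this step, and three carbon-carbon bonds change their order.

What does the reactant look like as drawn? It is a five-membered ring of S5, C3, C1, C8 and C7. S5 carries two oxygens and stands between C3 and C7. C3 bears the methyl group and one hydrogen, and it is a stereocentre. C1 bears the para-bromophenyl ring and is doubly bonded to C8, which carries one hydrogen. C7 is a methylene group. The two carbons held by sulfur are therefore different: one has a methyl group, the other has two hydrogens.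

Where does each part of the ring end up? S5 leaves with both of its oxygens as sulfur dioxide, and its neighbours go from four to two. The four carbons stay linked in the same sequence, C3 to C1 to C8 to C7, and make up the open chain of a diene. Every carbon-carbon link of that diene already exists in the ring. The single double bond of the ring gives way to two double bonds at the ends of the chain, with C1-C8 as the single bond between them.

What becomes of the substituents? The para-bromophenyl ring stays on C1, and the methyl group stays on C3. The stereocentre at C3 is lost, and C3 is a doubly bonded carbon with one hydrogen in the diene. As drawn, the methyl group lies cis to C8 across the C3-C1 double bond. C7 ends as the terminal methylene of the chain. One molecule goes in and two come out.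

How high is the barrier to this loss of sulfur dioxide?

Each number in a solvent rests on single points at the gas-phase geometries, in electronic energy at B3LYP-D3(BJ)/def2-SVP, and is set against the gas phase; the barrier is counted from the minimum at the reactant end of the path; up to 0.5 kcal/mol counts as about the same. The calculation finds a barrier of 23.4 kcal/mol in the gas phase.

For acetonitrile, the conductor-like model raises the barrier by 1.5 kcal/mol; SMD raises it by 1.7 kcal/mol. For toluene, the conductor-like model raises the barrier by 0.9 kcal/mol; SMD raises it by 0.9 kcal/mol. Of the two solvents in the conductor-like model, acetonitrile gives the higher barrier, by 0.6 kcal/mol.

Charges are IAO charges. The labelled atoms as drawn are S5 and the four ring carbons C3, C1, C8 and C7, and the bonds that change at them are C3-S5 and C7-S5, which break, C3-C1 and C8-C7, which each rise to a double bond, and C1-C8, which drops to a single bond. The labelled atoms bear 0.63 e less charge, whatever its sign, at the transition state than at the reactant end of the path. Take 100 steps computed alike whose labelled atoms bear over 0.10 e less charge, signs aside, at the transition state: acetonitrile in the conductor-like model lowers the barrier in 31 of them, leaves it about the same in 35 and raises it in 34; this step is among the 34 with the higher barrier; in SMD acetonitrile raises this step's barrier. On the same geometries the more reliable ωB97M-V/def2-TZVP gives this step a gas-phase barrier of 37.4 kcal/mol.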